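`NC(=O)[CH:6]1[O:8][C:5](=O)[CH2:4]1`

A primary amide group sits on C6 and a carbonyl oxygen on C5 in the step `NC(=O)[CH:6]1[O:8][C:5](=O)[CH2:4]1>>NC(=O)[CH:6]=[CH2:4].O=[C:5]=[O:8]`. The steps classed with this one are steps that start from one molecule, taken from two public data sets and computed anew; they share one pattern of bonds with it: a carbon-carbon bond breaks, a carbon-oxygen bond breaks, a carbon-carbon single bond becomes a double bond and a carbon-oxygen single bond becomes a double bond. The sorting looks at the changing bonds and at which of them share an atom, at nothing beyond in the molecule; the members hold up to 9 non-hydrogen atoms.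

What is the starting molecule? `NC(=O)[CH:6]1[CH2:4][C:5](=O)[O:8]1` is a beta-lactone, with a four-membered ring built from C4, C5, O8 and C6. C5 is the carbonyl carbon of the ring ester and O8 its ring oxygen, bonded to C5 and C6. C4 is a methylene group between C5 and C6. C6 carries one hydrogen and the amide carbon, which bears its own carbonyl oxygen and an amino nitrogen.

Which bonds break? C4-C5 and C6-O8 break, two ring bonds that share no atom, and the one molecule comes apart into two. At the saddle point the reacting atoms form a ring of four atoms.

What is new in the products? C6-C4 rises to a double bond in `[CH2:4]=[CH:6]C(N)=O`, where C4 is now a methylene end and C6 the alkene carbon bearing the amide group. C5-O8 rises to a double bond in `O=[C:5]=[O:8]`, where C5 bears O8 and its former carbonyl oxygen, each by a double bond.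

The geometries come from B3LYP-D3(BJ)/def2-SVP; the barriers, electronic energies in the gas phase, count from the minimum at the reactant end of the path.

Between B3LYP/def2-SVP and B3LYP-D3(BJ)/def2-SVP this step's barrier moves by -0.8 kcal/mol: from 38.8 kcal/mol to 38.0 kcal/mol. The 99 steps of its class computed alike show -0.5 kcal/mol in the median for that change, eight of ten between -0.8 kcal/mol and -0.2 kcal/mol: this step lies at the lower edge of that span. For a next step of this class computed alike, add the class's median to its barrier at B3LYP/def2-SVP and allow 0.3 kcal/mol either way for the barrier at B3LYP-D3(BJ)/def2-SVP: it held in eight of ten or more of these steps. If nothing is added, this step's barrier at B3LYP/def2-SVP is 0.8 kcal/mol off the one at B3LYP-D3(BJ)/def2-SVP; the class's median added gives a sum of 38.3 kcal/mol, 0.3 kcal/mol away: within the allowance. This step is itself among the 99 steps counted.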